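I begin with the groups on the reacting atoms. Here is the step as drawn: `C/[N:1]=[N+:9](\C)[N-:8]c1ccccc1Cl.Br[C:3]#[CH:6]>>C[N:1]1[N:9](C)[N:8](c2ccccc2Cl)[CH:6]=[C:3]1Br`. N1 carries a methyl group. N9, next to it, carries the second methyl group and the formal plus charge. N8 carries the formal minus charge and a chlorophenyl ring, with the chlorine on the ring carbon next to the one bonded to N8. So N9 is the middle atom of the chain N1, N9, N8, and N1 and N8 are its two ends. The other molecule is small. C3 carries bromine, C6 carries hydrogen, and a triple bond joins them.

As drawn, from left to right, this step is a 1,3-dipolar cycloaddition of an azimine to an alkyne.

Bonds come next, and the bond orders are of Wiberg's kind, in the IAO basis. I compare the two sides of the drawing atom by atom. N1 is bonded to C3 on the right: N1-C3 forms. N8 is bonded to C6 on the right: N8-C6 forms. That makes two new bonds, and I commit to that count. So the end with the methyl group meets the carbon with bromine, and the end with the chlorophenyl ring meets the carbon with hydrogen. N1-N9 is drawn double on the left and single on the right, so N1-N9 drops to a single bond. C3-C6 is drawn triple on the left and double on the right. Bromine stays on C3, hydrogen stays on C6, and both methyl groups stay on their nitrogens. The product is drawn with no formal charges. It holds a ring of five atoms. Going round, I read N1, N9, N8, C6, C3 and then N1 again.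

Energies come next, so I fix my terms. Unless something else is named, an energy here is an electronic energy at B3LYP-D3(BJ)/def2-SVP in the gas phase, and a barrier is counted from the complex of the two partners.

Now I walk the path. I watch N1 and C3, then N8 and C6. At 4% of the stretch of the path in which the bonds change the electronic energy at B3LYP-D3(BJ)/def2-SVP in the gas phase is 9.0 kcal/mol above the complex of the two partners, with N1-C3 at 2.55 Å (bond order 0.07), N8-C6 at 2.56 Å (0.06).

Where does the transition state lie? The transition state comes at 40% of the stretch of the path in which the bonds change. How high does it stand? The calculation gives a 17.3 kcal/mol barrier in electronic energy above the complex of the two partners at B3LYP-D3(BJ)/def2-SVP in the gas phase. Beside it stands a 19.1 kcal/mol barrier in electronic energy above the complex of the two partners at ωB97M-V/def2-TZVP//B3LYP-D3(BJ)/def2-SVP in the gas phase.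

How far have N1-C3 and N8-C6 come at that saddle point? The two forming bonds have made 31% of their change in bond order at the transition state, on average: by that measure (under 40% early, over 60% late) it is early; where it lies on the way, in per cent of the stretch, is another measure. Along the path the bonds change in one stage.

Back to N1 and C3, and to N8 and C6. At 49% of the stretch of the path in which the bonds change the electronic energy at B3LYP-D3(BJ)/def2-SVP in the gas phase is 16.0 kcal/mol above the complex of the two partners, with N1-C3 at 2.00 Å (bond order 0.48), N8-C6 at 2.13 Å (0.41). At 49% of that stretch the path is not yet at its end: the energy there lies 61.7 kcal/mol above the minimum at the product end of the path. The step as a whole carries a -45.7 kcal/mol reaction energy in electronic energy between the minima at the two ends of the path at B3LYP-D3(BJ)/def2-SVP in the gas phase.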